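The forecaster's first thought on seeing `CC1([N:9]([C@H](c2[nH]c(c3sc(cc3n2)-c2c(n[nH]c2)C)=O)CC1)CCC[CH2:4][Br:5])C>>[N+:9]12(CCC[CH2:4]2)C(C)(C)CC[C@H]1c1[nH]c(c2sc(cc2n1)-c1c(C)n[nH]c1)=O.[Br-:5]` concerned the charges: two neutral groups should become an ion pair. The step is a ring closure in which an amine expels bromide from its own chain. In the reactant a five-membered nitrogen ring carries a four-carbon chain with a terminal bromine on its nitrogen. In the product that nitrogen belongs to two five-membered rings and bears a positive charge, and bromide stands apart as an anion. N9-C4 forms and C4-Br5 breaks.

The forecaster reasoned that the separating charges would find little around them to pay for them. C4 as a primary carbon and bromide as a good leaving group should ease the step. Closing a five-membered ring was thought to be favourable. The forecaster argued that the two substituted carbons beside N9 would oppose the attack. It reasoned that the pyrimidinone should slightly lower the nucleophilicity of N9. It assumed that the ring closure would keep N9, C4 and Br5 from lying collinear. The lactam hydrogen might offer a positive site to the departing bromide. The forecaster concluded that these effects would largely offset one another.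

The geometry was judged separately. The forecaster reasoned that C4-Br5 would have to stretch before the charge separation was rewarded. It reasoned that the tether would hold N9 close to C4, and that the forming bond should be fairly advanced at the transition state.

Structures and energies come from the neural network potential OrbMol v2. The scale is gas-phase free energy (1 atm, 298 K, low modes treated after Grimme), from the path's first minimum, unless said otherwise. For the overall step, the calculation arrives at a 13.9 kcal/mol reaction energy between the path's two minima, the products lying together as an ion pair. The climb to the saddle point is a barrier that comes to 29.0 kcal/mol. The blind forecast of 25.0 kcal/mol for the barrier came out 4.0 kcal/mol too low. One initial conformer stands behind the barrier.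

The geometry of the saddle point comes next. GFN2-xTB yielded the bond orders, of Wiberg's kind. The bond that breaks shows C4-Br5 measuring 1.96 Å at the reactant end, then C4-Br5 measuring 2.56 Å in the transition structure. The forecast of 2.52 Å for C4-Br5 ended up 0.04 Å too short. The same structure carries C4-Br5 with a bond order of 0.50.

The bond that forms shows N9-C4 with a bond order of 0.37. Two computed lengths describe it: N9-C4 measuring 1.52 Å at the product end of the path, and N9-C4 measuring 1.99 Å at the saddle point. The forecast of 2.00 Å for N9-C4 was 0.01 Å too long. The potential mimics ωB97M-V in def2-TZVPD. The uphill reaction energy belongs to the gas phase. A polar solvent stabilises the ammonium and bromide ions, and there such a ring closure runs downhill.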